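The 3-nitrophenyl member: `O=[N+]([O-])c1cccc([C@H:6]2[CH:5]=[CH:4][CH2:7][S@:1](=O)[O:3]2)c1>>O=[N+]([O-])c1cccc(/[CH:6]=[CH:5]/[CH:4]=[CH2:7])c1.O=[S:1]=[O:3]`

The methyl member: `C[C@@H:6]1[CH:5]=[CH:4][CH2:7][S@@:1](=O)[O:3]1>>C/[CH:6]=[CH:5]/[CH:4]=[CH2:7].O=[S:1]=[O:3]`

Taken from left to right as drawn, each of the two reactions is a retro-hetero-Diels-Alder loss of sulfur dioxide from a sultine to a diene.

Same in both members: the left-hand side is one molecule, a six-membered ring running S1, O3, C6, C5, C4, C7 and back to S1. S1 also carries a second oxygen outside the ring, and the ring has its double bond at C4-C5. The right-hand side is two molecules. One is sulfur dioxide, which holds S1 and O3. The other is an open-chain diene with the carbons in the order C6, C5, C4, C7, and C7 is its methylene end.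

Bond bookkeeping, once for both members. C7-S1 breaks and C6-O3 breaks, so two bonds are gone and the ring is open. No pair of atoms on the right-hand side is newly joined. C7-C4 rises to a double bond, C5-C6 rises to a double bond, and O3-S1 rises to a double bond. C4-C5 drops to a single bond.

The one changed group stands on C6: 3-nitrophenyl in the 3-nitrophenyl member, methyl in the methyl member. C6 loses its bond to O3, so on both sides the group is attached directly to an atom whose bonds change. On the left-hand side it shares C6 with O3. On the right-hand side it is attached to the diene end, with C7 at the other end. In the 3-nitrophenyl member, the nitro group is further off, meta on the benzene ring to the carbon attached to C6.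

Only the kind of energy changes; level and medium stay B3LYP-D3(BJ)/def2-SVP and the gas phase; a reaction energy is, for both members, the difference between the separate, relaxed molecules of the two sides, left-hand side subtracted from right-hand side; the structures of reactants and products were optimised once, at B3LYP-D3(BJ)/def2-SVP, and their harmonic frequencies come from that level too; lower means more negative or less positive, and a lower member is named only where the two differ by more than 1.0 kcal/mol; in the free energies the temperature is 298.15 K and each molecule is an ideal gas at 1 atm; two product molecules have more free motion than the one reactant had, and only the free energy counts that gain of entropy.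

The 3-nitrophenyl member's reaction energy in electronic energy amounts to 9.3 kcal/mol, the methyl member's to 14.7 kcal/mol; the 3-nitrophenyl member's reaction energy is the lower of the two, by 5.4 kcal/mol.

In free energy the 3-nitrophenyl member shows a reaction energy of -6.0 kcal/mol, the methyl member one of -2.0 kcal/mol: the 3-nitrophenyl member is lower in reaction energy by 4.0 kcal/mol.

The methyl member's reaction energy less the 3-nitrophenyl member's equals the energy of an exchange on paper, in which the methyl member's reaction runs forwards and the 3-nitrophenyl member's backwards.

Between electronic energy and free energy the shifts in reaction energy are -15.3 kcal/mol for the 3-nitrophenyl member, -16.7 kcal/mol for the methyl member; the difference reads +5.4 kcal/mol in electronic energy and +4.0 kcal/mol in free energy and so changes by 1.4 kcal/mol.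

From 266 reactions of this class 306 pairs were formed and counted: this change of the kind of energy shifts a reaction energy by 16.2 kcal/mol and the difference within a pair by 0.4 kcal/mol, median sizes; in eight pairs out of ten the difference changes by at most 0.7 kcal/mol; a lower member is named in electronic energy in 159 pairs; in free energy that member stays lower in 138, gives way in none, and the call is too close in 21; this pair was itself counted for the class.

For a pair of the class that was not counted, the difference in free energy can be put equal to the one in electronic energy, a rule that is off by 0.7 kcal/mol or less eight times out of ten; of the 159 ranked pairs the ranking survives in 138; a difference changes by 0.4 kcal/mol in the median, a reaction energy on its own shifts by 16.2 kcal/mol: at least twice as much; the counts compare one setting with the other and give no verdict on the harmonic treatment.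

For this pair the rule is off by 1.4 kcal/mol, a miss outside the 0.7 kcal/mol that covers eight pairs in ten; in electronic energy as in free energy, the lower reaction energy belongs to the 3-nitrophenyl member.

How often such an estimate holds was counted on some computed cases of the class; for further cases it may hold less often.

A basis as small as def2-SVP describes oxidised sulfur poorly. B3LYP-D3(BJ)/def2-SVP puts the electronic reaction energies too high: on the same geometries ωB97M-V/def2-TZVP gives +6.1 kcal/mol for the 3-nitrophenyl member and +9.9 kcal/mol for the methyl member.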